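What sits on the reacting atoms? In `C[CH:6]1[CH2:1][C:9](C)(C)[C:4]1(O)O>>C[CH:6]=[C:4](O)O.C[C:9](C)=[CH2:1]`, two hydroxyl groups stand on C4, two methyl groups on C9, a methyl group and a hydrogen on C6, and two hydrogens on C1. Sorted by what happens to the bonds, this step stands with steps that start from one molecule, from two public data sets, recomputed alike, in which likewise two carbon-carbon bonds break and two carbon-carbon single bonds become double bonds. In the steps of one class the same bonds change and the same ones share an atom; the members have at most 10 non-hydrogen atoms.

What is the reactant? It is a cyclobutane, its ring of four carbon atoms running C4, C6, C1, C9 and back to C4. C4 is the carbon of a geminal diol, C9 is a quaternary carbon, and C1 lies across the ring from C4.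

Which bonds change? The ring bonds C4-C9 and C6-C1, which lie opposite each other, break. C4-C6 and C9-C1 each rise to a double bond. At the saddle point the reacting atoms form a ring of four atoms.

What comes out? The ring is gone and one molecule has become two alkenes. In `C[CH:6]=[C:4](O)O`, the new double bond joins C4, with its two hydroxyl groups, to C6, with its methyl group and hydrogen. In `[CH2:1]=[C:9](C)C`, the new double bond joins C9, with its two methyl groups, to the methylene end C1.

Electronic energies in the gas phase, barriers from the minimum at the reactant end of the path; both levels on geometries from B3LYP-D3(BJ)/def2-SVP.

This step's barrier reads 85.4 kcal/mol at B3LYP-D3(BJ)/def2-SVP and 93.5 kcal/mol at ωB97M-V/def2-TZVP, a move by +8.1 kcal/mol. Eight of ten of the 67 steps of its class computed alike show a move between +2.3 kcal/mol and +6.7 kcal/mol, with a median of +4.6 kcal/mol: this step lies over the upper end of that span. The barrier at ωB97M-V/def2-TZVP of a next step computed alike is estimated by its barrier at B3LYP-D3(BJ)/def2-SVP with the class's median added, give or take 2.3 kcal/mol: eight of ten or more of the counted steps lay inside. Left as it stands, this step's 85.4 kcal/mol at B3LYP-D3(BJ)/def2-SVP lies 8.1 kcal/mol from its barrier at ωB97M-V/def2-TZVP; adding the median gives 90.0 kcal/mol and leaves 3.5 kcal/mol: outside the allowance. The 67 steps counted include this step.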